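How high is the barrier of the step `CC(=O)O/[CH:7]=[CH:2]/[CH:4]=[CH2:5].O=C[C:9](Cl)=[CH2:6]>>CC(=O)O[C@@H:7]1[CH:2]=[CH:4][CH2:5][CH2:6][C@@:9]1(Cl)C=O`, and how far does that number differ from level to level?

C7 carries the acetoxy group and stands at one end of the chain of four carbons, with C5 as the methylene end at the other. C9 carries both the chlorine and the formyl group, and C6 beside it is a methylene end. C5-C6 and C7-C9 form, so a six-membered ring closes in the product. C4-C2 rises to a double bond, and C5-C4, C2-C7 and C6-C9 each drops to a single bond. The step drawn here, read from left to right, is a Diels-Alder reaction.

At the saddle point the reacting atoms form a ring of six atoms, and the shape is exo, with the formyl group s-cis to the C6-C9 double bond. This saddle point and the minima on both sides were optimised at B3LYP-D3(BJ)/def2-SVP, and every other level here is a single point on those structures. What barrier does each level give? How far does each figure stand from the one at the level of optimisation?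

The setting, unless another is named: electronic energy, B3LYP-D3(BJ)/def2-SVP, the gas phase, with a barrier measured from the separated molecules. The calculation finds a 6.7 kcal/mol barrier in electronic energy above the separated molecules at B3LYP-D3(BJ)/def2-SVP in the gas phase. Among the single points, the series opens with a 17.7 kcal/mol barrier in electronic energy above the separated molecules at B3LYP/6-31G(d)//B3LYP-D3(BJ)/def2-SVP in the gas phase. With another basis set comes a 17.9 kcal/mol barrier in electronic energy above the separated molecules at B3LYP/def2-SVP//B3LYP-D3(BJ)/def2-SVP in the gas phase. Turning to a different functional and basis set, the computed value is an 8.9 kcal/mol barrier in electronic energy above the separated molecules at PBE0-D3(BJ)/def2-TZVP//B3LYP-D3(BJ)/def2-SVP in the gas phase. The remaining single point yields an 11.9 kcal/mol barrier in electronic energy above the separated molecules at ωB97X-D/def2-SVP//B3LYP-D3(BJ)/def2-SVP in the gas phase.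

Now the reaction energies. The series starts from a reaction energy that comes to -45.3 kcal/mol in electronic energy between the separate, relaxed molecules of the two sides at B3LYP-D3(BJ)/def2-SVP in the gas phase. The first two single points yield a reaction energy that comes to -33.9 kcal/mol in electronic energy between the separate, relaxed molecules of the two sides at B3LYP/6-31G(d)//B3LYP-D3(BJ)/def2-SVP in the gas phase and a reaction energy that comes to -34.5 kcal/mol in electronic energy between the separate, relaxed molecules of the two sides at B3LYP/def2-SVP//B3LYP-D3(BJ)/def2-SVP in the gas phase. The remaining two yield a reaction energy that comes to -47.2 kcal/mol in electronic energy between the separate, relaxed molecules of the two sides at PBE0-D3(BJ)/def2-TZVP//B3LYP-D3(BJ)/def2-SVP in the gas phase and a reaction energy that comes to -51.4 kcal/mol in electronic energy between the separate, relaxed molecules of the two sides at ωB97X-D/def2-SVP//B3LYP-D3(BJ)/def2-SVP in the gas phase.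

That leaves the shifts in the barrier, taken in the same sequence. For the first single point, going from B3LYP-D3(BJ)/def2-SVP to B3LYP/6-31G(d)//B3LYP-D3(BJ)/def2-SVP, in electronic energy in the gas phase, raises the barrier, counted from the separated molecules, by 11.0 kcal/mol. Within the level of optimisation itself, at B3LYP-D3(BJ)/def2-SVP, in electronic energy, the D3(BJ) dispersion term lowers the barrier, counted from the separated molecules, by 11.2 kcal/mol. For the next single point, going from B3LYP-D3(BJ)/def2-SVP to PBE0-D3(BJ)/def2-TZVP//B3LYP-D3(BJ)/def2-SVP, in electronic energy in the gas phase, raises the barrier, counted from the separated molecules, by 2.2 kcal/mol. Finally, going from B3LYP-D3(BJ)/def2-SVP to ωB97X-D/def2-SVP//B3LYP-D3(BJ)/def2-SVP, in electronic energy in the gas phase, raises the barrier, counted from the separated molecules, by 5.2 kcal/mol.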